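I start with what is drawn. One molecule is `CC(=O)[N-:3][N+:9](C)=[CH2:4]`. N3 bears the negative charge and an acetyl group. N9 bears the positive charge and a methyl group. C4 is a methylene end, drawn with a double bond to N9. The other molecule is `O=C[CH:8]=[CH2:2]`. C8 carries the aldehyde group, and C2 is a methylene end. The product is `CC(=O)[N:3]1[N:9](C)[CH2:4][CH2:2][C@H:8]1C=O`, a five-membered ring. The new bonds are C4-C2 and N3-C8. C4-N9 drops to a single bond. C2-C8 drops to a single bond.

How high is the climb? The forecaster reasoned that the acetyl group pulls density out of the charged partner and should push the barrier up somewhat. It reasoned that the aldehyde group should pull the barrier down. For the reaction energy, the forecaster argued that two pi bonds become two sigma bonds and that delocalization in both molecules would be given up. It expected a clear release of energy.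

Now I need a convention: the level is ωB97M-V/def2-TZVP//B3LYP-D3(BJ)/def2-SVP in the gas phase and the energies are given in electronic energy, unless something else is named; a barrier is counted from the separated molecules. With that fixed, the calculation gives an 8.9 kcal/mol barrier in electronic energy above the separated molecules at ωB97M-V/def2-TZVP//B3LYP-D3(BJ)/def2-SVP in the gas phase. On the height of the saddle point, the blind forecast of 15.0 kcal/mol for the barrier in electronic energy above the separated molecules at ωB97M-V/def2-TZVP//B3LYP-D3(BJ)/def2-SVP in the gas phase came out 6.1 kcal/mol too high. Across the whole step I find a reaction energy in electronic energy between the separate, relaxed molecules of the two sides at ωB97M-V/def2-TZVP//B3LYP-D3(BJ)/def2-SVP in the gas phase that comes to -48.7 kcal/mol. The blind forecast of -34.0 kcal/mol for the reaction energy in electronic energy between the separate, relaxed molecules of the two sides at ωB97M-V/def2-TZVP//B3LYP-D3(BJ)/def2-SVP in the gas phase came out 14.7 kcal/mol too high.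

Next question: from where do I count? The two molecules can form a complex, and from that zero the same saddle point shows a 9.0 kcal/mol barrier in electronic energy above the complex of the two partners at ωB97M-V/def2-TZVP//B3LYP-D3(BJ)/def2-SVP in the gas phase. At the level of the geometry itself, counted from the complex of the two partners the barrier in electronic energy at B3LYP-D3(BJ)/def2-SVP in the gas phase is 3.3 kcal/mol higher than counted from the separated molecules. One caution: in a basis of this size each partner borrows the other's basis functions once the two are close, which lowers the complex and the transition state by a few kcal/mol against the separated molecules (basis-set superposition).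

Then the level. I keep the geometries and change only the method: on the geometries optimised at B3LYP-D3(BJ)/def2-SVP, the saddle point's and those of the minima on both sides, the barrier in electronic energy above the separated molecules in the gas phase comes to 1.4 kcal/mol at B3LYP-D3(BJ)/def2-SVP, 1.5 kcal/mol at B3LYP-D3(BJ)/6-31G(d), 0.4 kcal/mol at PBE0-D3(BJ)/def2-SVP, 4.3 kcal/mol at PBE0-D3(BJ)/def2-TZVP and 8.9 kcal/mol at ωB97M-V/def2-TZVP. One shift I note by itself: set against B3LYP-D3(BJ)/def2-SVP, PBE0-D3(BJ)/def2-TZVP//B3LYP-D3(BJ)/def2-SVP raises the barrier, counted from the separated molecules, by 2.9 kcal/mol, both in electronic energy in the gas phase.

The medium comes at the end. For acetonitrile, going from the gas phase to a conductor-like polarizable continuum model of acetonitrile at B3LYP-D3(BJ)/def2-SVP, in electronic energy, raises the barrier, counted from the separated molecules, by 1.7 kcal/mol. The other acetonitrile model speaks too: going from the gas phase to the SMD (solvation model based on density) continuum model of acetonitrile at B3LYP-D3(BJ)/def2-SVP, in electronic energy, moves the barrier, counted from the separated molecules, by 0.8 kcal/mol, which counts as about the same. For toluene, going from the gas phase to the SMD (solvation model based on density) continuum model of toluene at B3LYP-D3(BJ)/def2-SVP, in electronic energy, moves the barrier, counted from the separated molecules, by 0.5 kcal/mol, which counts as about the same. The transition state computed for this step is the exo one.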